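The bonds to be made and broken are read by their atom labels off the drawn reaction: `CC(C)/[N:5]=[C:3](\C)[N-:6][N+:8]#[C:2]c1ccc(Br)cc1>>CC(C)[n:5]1[c:3](C)[n:6][n:8][c:2]1-c1ccc(Br)cc1`. As drawn, from left to right, this step is a ring closure of an N-imidoyl nitrile imine to a 4H-1,2,4-triazole. The bond to make is C2-N5, and none is drawn as breaking outright. The reactant is a single open chain. Its nitrile imine part runs from C2, which carries a para-bromophenyl group, through a triple bond to N8, which bears the formal plus charge, and on to N6, which bears the formal minus charge. N6 is bonded to C3, which carries a methyl group and is double-bonded to N5, and N5 carries an isopropyl group. The two ends of the new bond, C2 and N5, belong to the same molecule and stand at the two ends of a five-atom line: N5, C3, N6, N8, C2. In the same step, C3-N5 drops to a single bond and N6-C3 rises to a double bond. C2-N8 is drawn as triple in the reactant and as double in a Kekulé form of the product. What is new in the product is the five-membered ring closed by C2-N5, with N5 now bonded to two ring carbons as well as its isopropyl group, and with no formal charge on N6 or N8. On geometries from B3LYP-D3(BJ)/def2-SVP throughout: electronic energies in the gas phase, with barriers from the reactant at its lowest located minimum. The barrier of this step: 6.5 kcal/mol at B3LYP/def2-SVP; 4.2 kcal/mol at B3LYP-D3(BJ)/def2-SVP; the move, -2.3 kcal/mol. The moves of 65 steps computed alike in its class have the median -1.5 kcal/mol; eight of ten moves range from -1.7 kcal/mol to -1.1 kcal/mol: this step lies under the lower end of that span. On a next step computed alike the B3LYP/def2-SVP barrier and the class's median together estimate the barrier that B3LYP-D3(BJ)/def2-SVP would give, allowance 0.4 kcal/mol: in the class itself that held for eight of ten or more of the steps. Before anything is added, this step's two barriers stand 2.3 kcal/mol apart; the sum with the median, 5.0 kcal/mol, is 0.8 kcal/mol off, outside the allowance. The 65 steps counted do not include this step.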